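Reading `C[c:3]1[n:2][n:10][cH:1][n:7][n:9]1.CC(=O)N(C)[C:11](C)=[CH2:5]>>CC(=O)N(C)[C@:11]1(C)[C@H:1]2[N:10]=[N:2][C@:3](C)([N:9]=[N:7]2)[CH2:5]1`, the bonds to be made are C3-C5 and C1-C11, and no bond is broken outright. As drawn, from left to right, this step is a Diels-Alder reaction of an azine with an alkene. Every other change in this step is a change of bond order.

The ring molecule, `C[c:3]1[n:2][n:10][cH:1][n:7][n:9]1`, is a tetrazine: a six-membered ring of two carbons and four nitrogens. Going round it, C3 is joined to N2 and N9, N2 to N10, N10 to C1, C1 to N7, and N7 to N9. C1 and C3 stand opposite each other, with a pair of nitrogens on each side. C3 carries a methyl group and C1 carries a hydrogen.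

The other molecule, `[CH2:5]=[C:11](C)N(C)C(C)=O`, has a carbon-carbon double bond between C5 and C11. C5 is a methylene end with two hydrogens. C11 carries a methyl group and a nitrogen, and that nitrogen bears a methyl group and an acetyl group. The nitrogen and its groups stay outside the bond changes.

The pairing is set by the labels: the methyl-bearing ring carbon C3 takes the methylene end C5, and the hydrogen-bearing ring carbon C1 takes C11. Each of C3-N9, C3-N2, N7-C1 and N10-C1 drops to a single bond, N9-N7 rises to a double bond, N2-N10 rises to a double bond, and C5-C11 drops to a single bond.

The product, `CC(=O)N(C)[C@@:11]1(C)[CH2:5][C@:3]2(C)[N:2]=[N:10][C@H:1]1[N:7]=[N:9]2`, is bicyclic and new in one feature: C5 and C11 now form a two-carbon bridge between C1 and C3, beside two bridges that are each a nitrogen-nitrogen double bond.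

On geometries from B3LYP-D3(BJ)/def2-SVP throughout: electronic energies in the gas phase, with barriers from the separated molecules. +0.2 kcal/mol: by so much this step's barrier moves from M06-2X/def2-TZVP, 14.5 kcal/mol, to ωB97M-V/def2-TZVP, 14.7 kcal/mol. For that change the class's median is +0.3 kcal/mol over 221 steps computed alike; eight of ten lie between -0.1 kcal/mol and +0.6 kcal/mol; this step lies inside that span. Between M06-2X/def2-TZVP and ωB97M-V/def2-TZVP the class's median move is small, +0.3 kcal/mol: on a next step of this class computed alike it is the allowance that counts: 0.4 kcal/mol around the barrier at M06-2X/def2-TZVP with the median added, as in eight of ten or more of these steps. Held against this step: the sum, 14.8 kcal/mol, lies 0.1 kcal/mol from the barrier at ωB97M-V/def2-TZVP, 14.7 kcal/mol: inside the allowance.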